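`C[C:5]([CH3:4])=[C:1](C)[C:9](c1ccc(F)cc1)=[O:3]`

Take the drawing first and read along the chain with me. C9 is the carbonyl carbon: it carries the oxygen O3 and a para-fluorophenyl ring. Next to it stands C1, which bears a methyl group and is double-bonded to C5. C5 bears two methyl groups, and you should pick out the one labelled C4, since H4 sits on it. Here is the reaction as drawn: `C[C:5]([CH3:4])=[C:1](C)[C:9](c1ccc(F)cc1)=[O:3]>>C[C:5](=[CH2:4])/[C:1](C)=[C:9](/c1ccc(F)cc1)[OH:3]`

As drawn, from left to right, this step is a [1,5] sigmatropic shift of hydrogen from a methyl group, cis to the carbonyl group, to the oxygen of an enone or enal, giving a dienol.

Which bonds must change? H4-O3 forms and H4-C4 breaks. In the drawing, C4-C5 rises to a double bond and C1-C9 rises to a double bond, while C5-C1 drops to a single bond and C9-O3 drops to a single bond.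

What could you foresee from these structures alone? The forecaster reasoned that going from the ketone to the dienol would be uphill, so the transition state should lie late and resemble the dienol. The forecaster reasoned that the double-bond shifts along C4, C5, C1 and C9 would go along with the breaking at C4 and the forming at O3. It expected one stage with no intermediate. The forecaster expected H4-C4 to lengthen before H4-O3 was substantially formed. The forecaster argued that the barrier would come from the hydrogen having to pass through a bridging, partially bonded arrangement.

Now walk the path from the reactant end. Energies are given in electronic energy at B3LYP-D3(BJ)/def2-SVP in the gas phase and a barrier is counted from the minimum at the reactant end of the path, unless something else is named. By bond order is meant the Wiberg bond order in the IAO basis.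

Keep your eye on H4, between C4 and O3. 24% into the stretch of the path in which the bonds change, the electronic energy at B3LYP-D3(BJ)/def2-SVP in the gas phase stands at 18.9 kcal/mol above the minimum at the reactant end of the path; H4-O3 is 1.59 Å long (bond order 0.12), H4-C4 is 1.12 Å long (0.78).

Where does the transition state lie? 45% of the stretch of the path in which the bonds change lies before the transition state.

And how do H4-O3 and H4-C4 stand there? 45% into the stretch of the path in which the bonds change, the electronic energy at B3LYP-D3(BJ)/def2-SVP in the gas phase stands at 28.5 kcal/mol above the minimum at the reactant end of the path; H4-O3 is 1.25 Å long (bond order 0.41), H4-C4 is 1.37 Å long (0.44).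

Do H4-C4 and H4-O3 change together or one after the other? At the transition state, H4-C4 and H4-O3 are about equally far along. H4-C4 has made half of its change by 43% of the stretch of the path in which the bonds change, and H4-O3 has made half of its change by 45% of that stretch.

On the sequence of these two bonds, the blind forecast that H4-C4 would change before H4-O3 along the path stays open: the calculation does not settle it.

Now the place of the saddle point: the blind forecast that the transition state would be late does not hold: at the transition state the two forming and breaking bonds stand, on average, at 53% of their change in bond order; under 40% counts as early and over 60% as late, so it is central; the per cent of the stretch measures something else, the place on the way.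

The blind forecast that the path would run in one stage holds: along the path the bonds change in one stage.

How high is the saddle point? The calculation gives a barrier of 32.7 kcal/mol at ωB97M-V/def2-TZVP//B3LYP-D3(BJ)/def2-SVP in the gas phase, in electronic energy, above the minimum at the reactant end of the path. The path itself shows a barrier of 28.5 kcal/mol at B3LYP-D3(BJ)/def2-SVP in the gas phase, in electronic energy, above the minimum at the reactant end of the path. The blind forecast of 36.0 kcal/mol for the barrier in electronic energy above the minimum at the reactant end of the path at B3LYP-D3(BJ)/def2-SVP in the gas phase came out 7.5 kcal/mol too high.

And on the far side of the saddle point, where do H4-O3 and H4-C4 stand? 98% into the stretch of the path in which the bonds change, the electronic energy at B3LYP-D3(BJ)/def2-SVP in the gas phase stands at 16.2 kcal/mol above the minimum at the reactant end of the path; H4-O3 is 0.98 Å long (bond order 0.76), H4-C4 is 1.86 Å long (0.07).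

At 98% of that stretch the path is not yet at its end: the energy there lies 4.5 kcal/mol above the minimum at the product end of the path. The step has an 11.7 kcal/mol reaction energy at B3LYP-D3(BJ)/def2-SVP in the gas phase, in electronic energy, between the minima at the two ends of the path.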